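The question is which end of `N#CCC#[N+][S-]` bonds to which carbon of `C=C(C)c1cccnc1`, and how high the barrier is on each of the two paths.

As drawn, `N#CC[C:8]#[N+:2][S-:9]` is an open chain: C8 carries a cyanomethyl group and is triply bonded to N2, N2 bears the formal positive charge, and S9 at the other end bears the formal negative charge and has no further substituent. In `C[C:3](c1cccnc1)=[CH2:4]`, C3 carries a methyl group and a pyridyl ring, C4 is a bare methylene end, and a double bond joins the two. Two orientations are open. On the substituted carbon at sulfur path, `N#CC[C:8]#[N+:2][S-:9].C[C:3](c1cccnc1)=[CH2:4]>>C[C@:3]1(c2cccnc2)[S:9][N:2]=[C:8](CC#N)[CH2:4]1`, C8-C4 forms and S9-C3 forms, and the product is `C[C@@]1(c2cccnc2)CC(CC#N)=NS1`. On the substituted carbon at carbon path, `N#CC[C:8]#[N+:2][S-:9].C[C:3](c1cccnc1)=[CH2:4]>>C[C@:3]1(c2cccnc2)[C:8](CC#N)=[N:2][S:9][CH2:4]1`, C8-C3 forms and S9-C4 forms, and the product is `C[C@@:3]1(c2cccnc2)[CH2:4][S:9][N:2]=[C:8]1CC#N`. On both paths C3-C4 drops to a single bond, and C8-N2 is drawn as a double bond in the product. Each product is a five-membered ring with sulfur bonded to nitrogen.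

The forecaster reasoned that bringing C8 and C3 together would carry a penalty because each would bring substituents of its own. The forecaster argued that S9 would tolerate C3 well because sulfur would be a single soft atom with no substituent. The forecaster thought that the bond to C3 would form with a delay, and that the methyl group and the pyridyl ring would stabilise the partial positive or radical character left on C3. The forecaster judged that the carbon end would seek the exposed methylene C4 and that soft sulfur would pair with C3. The forecaster expected that the substituted carbon at sulfur path would have the lower barrier.

The level is ωB97M-V/def2-TZVP//B3LYP-D3(BJ)/def2-SVP in the gas phase and the energies are given in electronic energy, unless something else is named; a barrier is counted from the separated molecules. The blind forecast that the substituted carbon at sulfur path would have the lower barrier does not hold: the barrier in electronic energy above the separated molecules at ωB97M-V/def2-TZVP//B3LYP-D3(BJ)/def2-SVP in the gas phase on the substituted carbon at sulfur path, 6.1 kcal/mol, and that on the substituted carbon at carbon path, 5.7 kcal/mol, are about the same.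

In the calculation, the barrier in electronic energy above the separated molecules at ωB97M-V/def2-TZVP//B3LYP-D3(BJ)/def2-SVP in the gas phase of the substituted carbon at carbon path and that of the substituted carbon at sulfur path lie 0.4 kcal/mol apart, which counts as about the same. The substituted carbon at carbon path and the substituted carbon at sulfur path lie too close to name a winner. For the two products, the reaction energy in electronic energy between the separate, relaxed molecules of the two sides at ωB97M-V/def2-TZVP//B3LYP-D3(BJ)/def2-SVP in the gas phase on the substituted carbon at sulfur path, -55.8 kcal/mol, and that on the substituted carbon at carbon path, -55.6 kcal/mol, are about the same.

Now the transition states. By bond order is meant the Wiberg bond order in the IAO basis, by charge the IAO charge, at B3LYP-D3(BJ)/def2-SVP. The transition state is early in both paths. The new bonds, C8-C4 and S9-C3 on one side and C8-C3 and S9-C4 on the other, can be set beside each other: the mean share of their change in bond order that the two forming bonds have made at the transition state of the substituted carbon at carbon path, 29%, is larger than that at the transition state of the substituted carbon at sulfur path, 23%. The balance between the two new bonds of each transition state is the next point: the synchronicity at the transition state of the substituted carbon at carbon path, 0.93, is larger than that at the transition state of the substituted carbon at sulfur path, 0.75. S9-C4 and C8-C3 are about equally far along at the transition state of the substituted carbon at carbon path.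

Turning to the two ends of the chain, the charge on C8 at the transition state of the substituted carbon at sulfur path, 0.10 e, and that at the transition state of the substituted carbon at carbon path, 0.11 e, are about the same, and the charge on S9 at the transition state of the substituted carbon at carbon path, 0.07 e, is more positive than that at the transition state of the substituted carbon at sulfur path, -0.01 e. The methylene end of the alkene shows C4 with a charge of -0.32 e at the transition state of the substituted carbon at sulfur path and C4 with a charge of -0.28 e at the transition state of the substituted carbon at carbon path. The substituted end shows C3 with a charge of 0.05 e at the transition state of the substituted carbon at sulfur path and C3 with a charge of -0.01 e at the transition state of the substituted carbon at carbon path.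

The calculation also has a second pair of barriers: the barrier in electronic energy above the separated molecules at B3LYP-D3(BJ)/def2-SVP in the gas phase on the substituted carbon at sulfur path, -0.2 kcal/mol, is lower than that on the substituted carbon at carbon path, 0.9 kcal/mol.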